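The reactant `Br[C:6]([CH2:9][O:1][CH:5]=[CH2:4])=[CH2:7]` is an ether. On one side of O1 stands a vinyl group, C5 joined to the terminal methylene C4 by a double bond. On the other side stands the methylene C9, which leads on to C6. C6 carries the bromine atom and a double bond to the terminal methylene C7. The bromine therefore sits on the middle carbon of the three-carbon unit made of C9, C6 and C7, and on neither of the two carbons that end up joined. In the product `Br[C:6](=[CH2:9])[CH2:7][CH2:4][CH:5]=[O:1]` the chain has been turned round. C4-C7 forms, and O1-C9 breaks. C5-O1 rises to a double bond and C9-C6 rises to a double bond. C4-C5 drops to a single bond and C6-C7 drops to a single bond. The result is an aldehyde at C5, with the bromine still on C6. At the transition state the reacting atoms form a ring of six atoms, in the boat shape.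

From the structures one would expect a shift around a closed ring of atoms through a single saddle point. With bond changes that should run on continuously, the forecaster concluded that the path would have one stage. For the height, the forecaster reasoned from the usual value of the unsubstituted ether. It thought that the boat shape would add a penalty through poorer overlap and repulsion between the ends. The bromine was expected to matter only mildly, because the forecaster judged it to stand apart from the atoms that bond. On timing, the forecaster argued that the carbon-oxygen bond would give way before the new carbon-carbon bond closes. It reasoned that the departing three-carbon unit should gain conjugation while the carbonyl group would begin to form. It thought that the bromine would reinforce this asymmetry. The release of energy on going to a carbonyl compound should move the saddle point toward the reactant side, while the boat distortion should move it back, and the guessed position was central.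

Two conventions come before the numbers: barriers are counted from the minimum at the reactant end of the path; unless something else is named they are given in electronic energy, in the gas phase, at B3LYP-D3(BJ)/def2-SVP, and bond orders are Wiberg bond orders in the IAO basis. The two ends of the ring, C4 and C7, and the ether link at C9 are what to look at near the start of the stretch: 4% into the stretch of the path in which the bonds change, the electronic energy at B3LYP-D3(BJ)/def2-SVP in the gas phase stands at 16.1 kcal/mol above the minimum at the reactant end of the path; C4-C7 is 2.69 Å long (bond order 0.04), O1-C9 is 1.47 Å long (0.88). The next place to inspect the same two bonds is the top of the profile. There, 42% into that stretch the energy stands at 30.4 kcal/mol; C4-C7 is 2.34 Å long (bond order 0.33), O1-C9 is 1.89 Å long (0.46). The climb comes out as a barrier of 30.4 kcal/mol in electronic energy above the minimum at the reactant end of the path at B3LYP-D3(BJ)/def2-SVP in the gas phase. A second treatment on the same geometries yields a barrier of 35.1 kcal/mol in electronic energy above the minimum at the reactant end of the path at ωB97M-V/def2-TZVP//B3LYP-D3(BJ)/def2-SVP in the gas phase. As for the height, the blind forecast of 33.0 kcal/mol for the barrier in electronic energy above the minimum at the reactant end of the path at B3LYP-D3(BJ)/def2-SVP in the gas phase lies 2.6 kcal/mol over the calculated value. The blind forecast that the path would run in one stage holds: the path runs in one stage. On the location of the saddle point, the forecast that the transition state would be central holds: judged by how far the bond changes have come, the transition state is central. Now the sequence of the two bonds: the forecast that O1-C9 would change before C4-C7 along the path has the numbers leaning in its favour: the bond orders at the transition state put O1-C9 ahead, though the lead is not wide enough on every measure for a firm call.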